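`CC/[CH:7]=[CH:4]/[CH2:5][O:9][C:1](C)=[CH2:3]>>CC[C@@H:7]([CH2:3][C:1](C)=[O:9])[CH:4]=[CH2:5]`

`C[C:1](=[CH2:3])[O:9][CH2:5]/[CH:4]=[CH:7]/Cl>>C[C:1]([CH2:3][C@H:7](Cl)[CH:4]=[CH2:5])=[O:9]`

The two reactions shown share their class: either one, taken from left to right as drawn, is a Claisen-type [3,3]-sigmatropic rearrangement of an allyl vinyl or allyl aryl ether, sulfide or amine.

The ethyl member and the chloro member have in common the six atoms C3, C1, O9, C5, C4 and C7, with a methyl group on C1. In each, the left-hand side is an ether: O9 joins C5 to C1, C1 is doubly bonded to C3, and C4 is doubly bonded to C7. The right-hand side is a ketone with O9 as its carbonyl oxygen and a terminal vinyl unit, C4 and C5, on C7. C3-C7 forms and O9-C5 breaks. C1-O9 rises to a double bond. C5-C4 rises to a double bond. C3-C1 drops to a single bond. C4-C7 drops to a single bond. The one group that is changed sits on C7, itself an atom whose bonds change: an ethyl group in the ethyl member, a chlorine atom in the chloro member. On the left-hand side C7 is an alkene carbon bearing that group; on the right-hand side it is a saturated carbon bearing it, bonded to C3 and C4.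

For both members the reaction energy is taken between the reactant and the product, each at its lowest located minimum, right-hand side less left-hand side; the four reaction energies are computed at B3LYP-D3(BJ)/def2-SVP for the gas phase; neither kind of energy has structures of its own: structures and harmonic frequencies are those of B3LYP-D3(BJ)/def2-SVP; two reaction energies within 1.0 kcal/mol of each other are too close to call; otherwise the more negative one is named as the lower; a molecule's zero-point-corrected energy takes in, beside the electronic energy, the energy that its harmonic vibrations keep at absolute zero.

The reaction energies in electronic energy are -17.8 kcal/mol (the ethyl member) and -19.6 kcal/mol (the chloro member), so that the chloro member lies 1.8 kcal/mol lower.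

In the zero-point-corrected energy the reaction energy of the ethyl member is -18.2 kcal/mol and that of the chloro member -19.8 kcal/mol; the two differ by 1.6 kcal/mol, with the chloro member the lower.

The difference, the chloro member's reaction energy less the ethyl member's, is what a formal exchange would cost or give: the chloro member's reaction forwards together with the ethyl member's backwards.

The step from electronic energy to the zero-point-corrected energy changes the reaction energy of the ethyl member by -0.4 kcal/mol and that of the chloro member by -0.2 kcal/mol; the difference was -1.8 kcal/mol and becomes -1.6 kcal/mol: a change of 0.2 kcal/mol.

In this class, where 1,477 pairs of 1,515 reactions are counted, the median sizes are 0.4 kcal/mol for the shift of a reaction energy and 0.2 kcal/mol for the change of a difference; in eight pairs out of ten the change stays at 0.4 kcal/mol or less; a lower member is named in electronic energy in 1,083 pairs; in the zero-point-corrected energy that member stays lower in 1,047, gives way in none, and the call is too close in 36; this pair was itself counted.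

For a pair of the class that was not counted, the difference in electronic energy is kept as the estimate in the zero-point-corrected energy, with 0.4 kcal/mol either way covering eight cases out of ten; the lower member stays the lower in 1,047 of 1,083 pairs that can be ranked; the 0.2 kcal/mol of a difference compares with 0.4 kcal/mol for a reaction energy on its own: at least double; whether the harmonic treatment is right in itself, these counts do not say.

For this pair the rule is off by 0.2 kcal/mol, a miss within the 0.4 kcal/mol that covers eight pairs in ten; the ranking is the same both times: the chloro member lies lower in electronic energy and in the zero-point-corrected energy.

How often such an estimate holds was counted on some computed cases of the class; for further cases it may hold less often.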